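How high is the barrier for the cyclohexyl radical to bond to the methylene carbon of the substrate, and where does the step end? The reaction as drawn is `c12ccc(cc2c(OC(=O)C)ccc1OC(=O)C)CC[C@H]1[C:1](=[CH2:2])C(=O)C[C@@H]2[C@]1(C)CCC[C@@]2(C(OC)=O)C.C1CCC[CH:3]C1>>c1(OC(C)=O)c2cc(ccc2c(cc1)OC(C)=O)CC[C@@H]1[C@]2(CCC[C@]([C@@H]2CC([C:1]1[CH2:2][CH:3]1CCCCC1)=O)(C)C(=O)OC)C`. The change drawn is an attack of a carbon radical on the methylene end of an alkene that bears a carbonyl group.

The cyclohexyl radical is a six-membered ring of carbons. Its radical carbon is C3. In the substrate, C2 is the methylene carbon, doubly bonded to C1, and C1 is a ring atom. One neighbour of C1 is a ketone carbon; its other ring neighbour is a carbon bearing a two-carbon chain. The substrate also carries an ester group and two acetate groups, and none of them is bonded to C1 or C2. The bond C2-C3 forms, and C2-C1 turns into a single bond. In the product, the radical centre is C1, beside the ketone carbon.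

Two questions on geometry come next. How long is C2-C3 at the saddle point, and how much has C2-C1 stretched there? The optimised structures have C2-C3 of length 2.36 Å at the transition state, against C2-C3 at 1.55 Å at the product end of the path. The alkene bond appears as C2-C1 at 1.33 Å at the reactant end, C2-C1 at 1.35 Å at the transition state and C2-C1 at 1.49 Å in the path's last minimum.

Now the energies: how high is the climb, and what does the step release? For what comes here, the scale is gas-phase electronic energy, from the complex of both partners. Both energies and geometries are those of the neural network potential OrbMol v2. The addition of C3 to C2 has a barrier of 5.8 kcal/mol. It comes with a -28.5 kcal/mol reaction energy, from start to end of the path. The barrier starts from a single arrangement and conformer of the partners, and a lower one may exist. The potential imitates ωB97M-V with def2-TZVPD.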